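Look at the groups on and next to the reacting atoms in `C/C(C1OCCO1)=[C:8]1\[CH2:7][C:2](=O)[O:4]1>>CC(C1OCCO1)=[C:8]=[CH2:7].O=[C:2]=[O:4]`: C8 is doubly bonded to an alkene carbon outside the ring that bears a methyl group and a dioxolane ring, C7 is a methylene with two hydrogens, C2 is a carbonyl carbon, and O4 is the ring oxygen between C2 and C8. The step drawn here, read from left to right, is a loss of carbon dioxide from a 4-alkylidene beta-lactone to an allene.

The left side is one molecule, `C/C(=[C:8]1\[CH2:7][C:2](=O)[O:4]1)C1OCCO1`. Its lactone ring has four atoms, and its dioxolane ring has five, two of them oxygen. The right side is two molecules, the allene `[CH2:7]=[C:8]=C(C)C1OCCO1` and carbon dioxide `O=[C:2]=[O:4]`. In the allene, C8 is the central carbon, with two double bonds and no hydrogen, and C7 is the methylene end. The C7-C2 bond breaks, and the O4-C8 bond breaks. No bond joins two atoms that were apart on the left side. C7-C8, a single bond in the lactone ring, rises to a double bond. C2-O4, also a single bond in that ring, rises to a double bond, and C2 then carries two double bonds to oxygen.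

All energies are electronic energies in the gas phase; the geometries come from B3LYP-D3(BJ)/def2-SVP and stay the same at both levels; by reaction energy is meant the difference between the separate, relaxed molecules of the two sides. At B3LYP/def2-SVP this step's reaction energy is -0.4 kcal/mol; at B3LYP-D3(BJ)/def2-SVP it is 2.0 kcal/mol: the reaction energy shifts by +2.4 kcal/mol; the two levels give the reaction energy opposite signs. Over 60 counted steps of this class, shifts run from +2.9 kcal/mol to +4.5 kcal/mol in eight cases of ten, with a median of +3.3 kcal/mol; among those counted, this step lies under that span. Given a further step of the class, its reaction energy at B3LYP/def2-SVP plus 3.3 kcal/mol stands for the one at B3LYP-D3(BJ)/def2-SVP, give or take 1.2 kcal/mol, as far as that span reaches from the median; that margin is on the change of level alone. Applied to this step, the rule turns -0.4 kcal/mol into 2.9 kcal/mol (plus 3.3 kcal/mol); at B3LYP-D3(BJ)/def2-SVP the calculation gives 2.0 kcal/mol, 0.9 kcal/mol away, inside the margin; a step beyond the span's end nearer the median can still lie inside the margin, which is the span's longer side.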